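What sits on the reacting atoms in `[CH3:6][OH:4].C[C@H](c1ccc(Br)cc1)[CH:7]=[O:5]>>[CH2:6]=[O:4].C[C@H](c1ccc(Br)cc1)[CH2:7][OH:5]`? One molecule is methanol, `[CH3:6][OH:4]`: C6 carries three hydrogens, H6 among them, and is bonded to O4, which carries H4. This carbon has no carbon neighbour. The other molecule is the aldehyde `C[C@@H]([CH:7]=[O:5])c1ccc(Br)cc1`: C7 carries one hydrogen, is double-bonded to O5, and has one carbon neighbour, a stereocentre bearing a methyl group, a hydrogen and a para-bromophenyl group. O5 carries no hydrogen as drawn, and all the species are neutral.

As drawn, from left to right, this step is an uncatalysed transfer of two hydrogens from an alcohol to a carbonyl group.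

Which hydrogens change partners? H6 passes from carbon to carbon: H6-C6 breaks and H6-C7 forms. H4 passes from oxygen to oxygen: O4-H4 breaks and H4-O5 forms. Both hydrogens come from methanol, and both end on the carbon-oxygen unit of the aldehyde.

What becomes of the two carbon-oxygen bonds? C6-O4 rises to a double bond, and C7-O5 drops to a single bond.

Does anything change beyond these atoms? No bond at the stereocentre changes, and the methyl and para-bromophenyl groups stay bonded as drawn. The bromine stays on its ring.

What is new on the right of the arrow? C7 now bears two hydrogens and O5 bears the former H4: this is the primary alcohol `C[C@@H](CO)c1ccc(Br)cc1`. C6 now bears two hydrogens and O4 bears none: this is formaldehyde, `C=O`.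

Counted from the separated molecules: electronic energies, gas phase, geometries from B3LYP-D3(BJ)/def2-SVP throughout. The barrier of this step: 21.1 kcal/mol at B3LYP-D3(BJ)/def2-SVP; 27.0 kcal/mol at B3LYP-D3(BJ)/def2-TZVP; the move, +5.9 kcal/mol. Its class, 51 steps computed alike, has a median of +5.4 kcal/mol for that change, with eight of ten from +4.7 kcal/mol to +6.1 kcal/mol: this step lies inside that span. A next step of this class computed alike: its barrier at B3LYP-D3(BJ)/def2-SVP plus the class's median, give or take 0.7 kcal/mol, is what to expect at B3LYP-D3(BJ)/def2-TZVP: it held in eight of ten or more of these steps. This step's own sum, 26.5 kcal/mol, misses its barrier at B3LYP-D3(BJ)/def2-TZVP by 0.5 kcal/mol: within the allowance; with nothing added the two barriers lie 5.9 kcal/mol apart; this step is one of the 51 steps counted.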